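Student: The same two molecules can join in four ways here; which bonds does each way make, and how high is each barrier?

Let us begin with what is drawn. The first molecule, `FC(F)(F)[C:1]([CH:7]=[CH2:8])=[O:3]`, is a vinyl ketone. C1 is the carbonyl carbon: it bears the trifluoromethyl group, the oxygen O3 and the vinyl carbon C7, and C7 is joined to the methylene end C8. The second molecule, `C1C[CH:9]=[CH:6]O1`, is a five-membered ring with one oxygen in it. Its double bond lies between C9 and C6. C6 is bonded to the ring oxygen, C9 to a ring methylene group.

The four atoms O3, C1, C7 and C8 meet the two atoms C9 and C6, and the reacting atoms form a ring of six atoms at every transition state. The fork lies in which end meets which. On path 3 and path 4 the new bonds are C8-C6 and O3-C9. On path 1 and path 2 the new bonds are C8-C9 and O3-C6, so C6 carries two oxygen atoms in the product, as in `FC(F)(F)C1=CC[C@H]2CCO[C@H]2O1`. Within each pair the bonds are alike and the name differs: path 3 and path 1 are endo, path 4 and path 2 are exo.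

From the structures, the forecaster reasoned that C8 should be the electrophilic end of the ketone and C9 the nucleophilic end of the cyclic ether. It reasoned that joining these two, with O3 closing onto the oxygen-bearing C6, would go along with the polarity of both molecules. Paths 1 and 2 were therefore expected to have barriers below those of paths 3 and 4. Within each pair the forecaster expected that the endo approach would lie below the exo one.

A word on conventions: unless something else is named, an energy here is an electronic energy at ωB97M-V/def2-TZVP on geometries from B3LYP-D3(BJ)/def2-SVP in the gas phase, and a barrier is counted from the separated molecules. As to the ranking, the blind forecast that the barriers would rise in the order path 1, path 2, path 3 and path 4 holds as far as the calculation tells them apart: in rising order of the barrier in electronic energy above the separated molecules at ωB97M-V/def2-TZVP//B3LYP-D3(BJ)/def2-SVP in the gas phase: path 1, 12.5 kcal/mol; path 2, 14.0 kcal/mol; path 4, 20.6 kcal/mol, and path 3, 21.1 kcal/mol, about the same.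

Now follow each path to its saddle point, keeping in mind that bond orders are Wiberg bond orders in the IAO basis, at B3LYP-D3(BJ)/def2-SVP. The optimised transition state has lengths of 2.07 Å for C8-C6 and 2.17 Å for O3-C9 at the transition state of path 3. There C8-C6 stands at 44% of its change in bond order, and O3-C9 stands at 31% of its change in bond order. Its exo companion shows lengths of 2.10 Å for C8-C6 and 2.12 Å for O3-C9 at the transition state of path 4; C8-C6 stands at 43% of its change in bond order, and O3-C9 stands at 33% of its change in bond order.

Turn to the other way of joining the ends. The calculation finds lengths of 2.02 Å for C8-C9 and 2.47 Å for O3-C6 at the transition state of path 1. In bond order, C8-C9 stands at 48% of its change in bond order, while O3-C6 stands at 16% of its change in bond order. On the sequence, at the transition state of path 1, O3-C6 is less advanced than C8-C9. The exo partner has lengths of 2.08 Å for C8-C9 and 2.41 Å for O3-C6 at the transition state of path 2, and at the transition state of path 2, C8-C9 is further along than O3-C6. Common to the set, the transition state is early in all four paths.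

Now the gaps. Between the two ways of pairing the ends, the barrier in electronic energy above the separated molecules at ωB97M-V/def2-TZVP//B3LYP-D3(BJ)/def2-SVP in the gas phase of path 1 lies 8.6 kcal/mol below that of path 3. Between the two paths that make C8-C9 and O3-C6, the barrier in electronic energy above the separated molecules at ωB97M-V/def2-TZVP//B3LYP-D3(BJ)/def2-SVP in the gas phase of path 2 lies 1.5 kcal/mol above that of path 1. In the computed comparison, path 1 is favoured over path 2, of the paths computed.

You may also ask what each path gives back once the product is made. The four products come out in rising order of the reaction energy in electronic energy between the separate, relaxed molecules of the two sides at ωB97M-V/def2-TZVP//B3LYP-D3(BJ)/def2-SVP in the gas phase: path 1, -38.7 kcal/mol, and path 2, -38.7 kcal/mol, about the same; path 3, -34.6 kcal/mol; path 4, -31.9 kcal/mol.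

Does the reaction energy go along with the barrier here?

Among the four paths, in every pair that differs in both, the lower barrier in electronic energy above the separated molecules at ωB97M-V/def2-TZVP//B3LYP-D3(BJ)/def2-SVP in the gas phase goes with the lower reaction energy between the separate, relaxed molecules of the two sides; in one further pair the barrier differs though the reaction energy does not.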